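`C[CH2:8][OH:9].CCC/[CH:3]=[N:6]/C>>C[CH:8]=[O:9].CCC[CH2:3][NH:6]C`

`C[CH2:8][OH:9].C/[N:6]=[CH:3]/c1cccnc1>>C[CH:8]=[O:9].C[NH:6][CH2:3]c1cccnc1`

The two reactions drawn here belong to one class: read from left to right, each is an uncatalysed transfer of two hydrogens from an alcohol to an imine.

The single change between the two structures is the group on C3 of the imine: the propyl member carries a propyl chain there, and the 3-pyridyl member carries a 3-pyridyl group. That group is a ring of six atoms, five carbons and one nitrogen, and one ring carbon stands between the nitrogen and the carbon that bears the link to the imine. In both members the group sits directly on C3, an atom that gains a bond, and none of its own bonds form or break. The rest of the imine is the same in both: C3 is doubly bonded to N6, and N6 carries a methyl group. The alcohol is ethanol in both members, with H8 on C8 and H9 on O9. The bonds H8-C3 and H9-N6 form, while H8-C8 and O9-H9 break. C3-N6 drops to a single bond, and C8-O9 rises to a double bond. Ethanol thereby becomes acetaldehyde. The imine becomes a secondary amine, with H9 and the methyl group on N6. In the propyl member, N6 of this amine bears a butyl chain that ends in C3; in the 3-pyridyl member, C3 is a methylene link between N6 and the ring.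

A barrier means, for both members, the height above the separated molecules; gaps of 1.0 kcal/mol or less are left uncalled; every barrier below is an electronic energy in the gas phase; one set of geometries, from B3LYP-D3(BJ)/def2-SVP, serves both levels.

At B3LYP/def2-SVP the barrier is 25.2 kcal/mol for the propyl member and 27.7 kcal/mol for the 3-pyridyl member; the propyl member's is the lower by 2.5 kcal/mol.

At B3LYP-D3(BJ)/def2-SVP one finds a barrier of 19.5 kcal/mol for the propyl member and of 19.9 kcal/mol for the 3-pyridyl member; the gap, 0.4 kcal/mol, is too close to call.

The change from B3LYP/def2-SVP to B3LYP-D3(BJ)/def2-SVP moves the propyl member's barrier by -5.7 kcal/mol and the 3-pyridyl member's by -7.8 kcal/mol; taken as the 3-pyridyl member's barrier less the propyl member's, the gap is +2.5 kcal/mol at B3LYP/def2-SVP and +0.4 kcal/mol at B3LYP-D3(BJ)/def2-SVP, a move of 2.1 kcal/mol.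

Among 192 counted pairs that 189 reactions of the class form, by size, the median move is 6.5 kcal/mol for a barrier and 0.3 kcal/mol for a gap, and eight gaps of ten move by 0.9 kcal/mol or less; 99 of the pairs have a gap that is called at B3LYP/def2-SVP: at B3LYP-D3(BJ)/def2-SVP the order is kept in 89 of these, turned round in none and too close to call in 10; this pair is among those counted.

For a further pair of this class, take the gap at B3LYP/def2-SVP as the estimate of the gap at B3LYP-D3(BJ)/def2-SVP, usually to within 0.9 kcal/mol; the barriers themselves move at least twice as far: 6.5 kcal/mol in the median against 0.3 kcal/mol; the 0.9 kcal/mol comes from the spread of the gaps' moves and says nothing of the error of either level.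

With 2.1 kcal/mol, the move of this pair's gap lies beyond the allowance of 0.9 kcal/mol; and the order that is called at B3LYP/def2-SVP cannot be called at B3LYP-D3(BJ)/def2-SVP.

How often such an estimate holds was counted on some computed cases of the class; for further cases it may hold less often.

Outside that comparison, on the same geometries, the more reliable ωB97M-V/def2-TZVP gives barriers of 29.2 kcal/mol for the propyl member and 30.0 kcal/mol for the 3-pyridyl member.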